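`CN(C)/[CH:2]=[CH:9]/[CH:3]=[CH2:4].N#C/[CH:5]=[CH:1]/C#N`

Notes to self on what "the barrier" means for this cycloaddition.

The ring in which the bonds change runs C1, C2, C9, C3, C4, C5: six atoms, four from the diene `C=C/C=C/N(C)C` and two from the alkene `N#C/C=C/C#N`. Labelled, the whole thing is `CN(C)/[CH:2]=[CH:9]/[CH:3]=[CH2:4].N#C/[CH:5]=[CH:1]/C#N>>CN(C)[C@@H:2]1[CH:9]=[CH:3][CH2:4][C@H:5](C#N)[C@H:1]1C#N`. Reading the drawn structures: C4-C5 forms and C2-C1 forms. C4-C3 drops to a single bond, and C9-C2 drops to a single bond. C3-C9 rises to a double bond. C5-C1 drops to a single bond. C2 carries the dimethylamino group; C1 and C5 each carry a cyano group. The product `CN(C)[C@@H]1C=CC[C@H](C#N)[C@H]1C#N` is a cyclohexene with all three substituents on neighbouring ring carbons.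

Questions to keep apart. How high is the saddle point? Counted from where? And how does the answer depend on the level applied to the same geometries, and on the medium?

Convention for everything below: the level is ωB97M-V/def2-TZVP//B3LYP-D3(BJ)/def2-SVP in the gas phase and the energies are given in electronic energy, unless something else is named; a barrier is counted from the separated molecules.

With that zero, the calculation gives a barrier in electronic energy above the separated molecules at ωB97M-V/def2-TZVP//B3LYP-D3(BJ)/def2-SVP in the gas phase that comes to 8.3 kcal/mol.

Now the starting point of the count. What does the same saddle point come to when the count starts elsewhere? The computed value is a barrier in electronic energy above the complex of the two partners at ωB97M-V/def2-TZVP//B3LYP-D3(BJ)/def2-SVP in the gas phase that comes to 12.6 kcal/mol. How far apart do the two zeros lie at the level of the geometry itself? There, counted from the complex of the two partners the barrier in electronic energy at B3LYP-D3(BJ)/def2-SVP in the gas phase is 8.1 kcal/mol higher than counted from the separated molecules. One caution: in a basis of this size each partner borrows the other's basis functions once the two are close, which lowers the complex and the transition state by a few kcal/mol against the separated molecules (basis-set superposition).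

Next, the level of theory, zero back at the separated molecules. Side by side, the barrier in electronic energy above the separated molecules in the gas phase, always with the saddle point and the minima on both sides as optimised at B3LYP-D3(BJ)/def2-SVP, comes to 2.0 kcal/mol at B3LYP-D3(BJ)/def2-SVP, -0.5 kcal/mol at PBE0-D3(BJ)/def2-SVP, 1.8 kcal/mol at PBE0-D3(BJ)/def2-TZVP and 8.3 kcal/mol at ωB97M-V/def2-TZVP. Note the sign of the second entry when quoting it. The shifts against the geometry's own level come one at a time. Set against B3LYP-D3(BJ)/def2-SVP, PBE0-D3(BJ)/def2-SVP//B3LYP-D3(BJ)/def2-SVP lowers the barrier, counted from the separated molecules, by 2.5 kcal/mol, both in electronic energy in the gas phase. With the triple-zeta basis, set against B3LYP-D3(BJ)/def2-SVP, PBE0-D3(BJ)/def2-TZVP//B3LYP-D3(BJ)/def2-SVP moves the barrier, counted from the separated molecules, by 0.2 kcal/mol, which counts as about the same, both in electronic energy in the gas phase.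

Last, the medium, with the continuum models applied at the geometry's own level. For acetonitrile, going from the gas phase to a conductor-like polarizable continuum model of acetonitrile at B3LYP-D3(BJ)/def2-SVP, in electronic energy, lowers the barrier, counted from the separated molecules, by 1.3 kcal/mol. For toluene there are two models to keep apart in my notes. In one of them, going from the gas phase to a conductor-like polarizable continuum model of toluene at B3LYP-D3(BJ)/def2-SVP, in electronic energy, moves the barrier, counted from the separated molecules, by 0.7 kcal/mol, which counts as about the same. In the other, going from the gas phase to the SMD (solvation model based on density) continuum model of toluene at B3LYP-D3(BJ)/def2-SVP, in electronic energy, moves the barrier, counted from the separated molecules, by 0.2 kcal/mol, which counts as about the same.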